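Look first at what hangs on the reacting carbons in `CO[C:2]([CH:3]=[CH2:7])=[CH2:1].CC[C:8]#[C:6]C(=O)OC>>CC[C:8]1=[C:6](C(=O)OC)[CH2:1][C:2](OC)=[CH:3][CH2:7]1`. On the diene, a methoxy group sits on C2, right next to the methylene end C1. The other methylene end, C7, is attached to C3, which carries only hydrogen. On the alkyne, an ester group stands on C6 and an ethyl group on C8. Reading across the arrow, C1-C6 forms and C7-C8 forms, so a six-membered ring closes. Inside that ring C3-C2 rises to a double bond, C2-C1 and C7-C3 drop to single bonds, and C8-C6 drops to a double bond.

The step drawn here, read from left to right, is a Diels-Alder reaction with an alkyne as the dienophile.

Turning an acyl group about its bond to the alkyne carbon can give more than one saddle point, and only one of them is given here, so its barrier is not shown to be the lowest; in a check of twelve reactions of ester and ketone alkynes (b3lyp-d3bj with def2-svp, three starts each, one group turned) two or three were found, the next about as high as the lowest on ten.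

The forecaster reasoned that the methoxy group and the ester should make a donor-acceptor match and lower the barrier below that of a plain diene with an unactivated alkyne. It reasoned that the ester would be only a moderate activator and that an alkyne should be a somewhat weaker dienophile than the matching alkene. It expected the ethyl group to push the barrier back up a little. On the energy of the whole step, the forecaster argued that trading two pi bonds for two new sigma bonds should pay well, and that the weak alkyne pi bond should help. It also thought that little conjugation would be lost on the way to the product.

Now for figures. Unless the sentence names something else, read every energy as electronic energy at ωB97M-V/def2-TZVP on geometries from B3LYP-D3(BJ)/def2-SVP in the gas phase and every barrier as measured from the separated molecules. The saddle point of this step has a barrier of 22.3 kcal/mol above the separated molecules, in electronic energy at ωB97M-V/def2-TZVP//B3LYP-D3(BJ)/def2-SVP in the gas phase. The blind forecast of 20.0 kcal/mol for the barrier in electronic energy above the separated molecules at ωB97M-V/def2-TZVP//B3LYP-D3(BJ)/def2-SVP in the gas phase turned out 2.3 kcal/mol too low.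

That figure leaves out the motion of the atoms, and a chemist planning a reaction will want to know what happens as those terms come in. With zero-point energy, the step shows a barrier of 23.4 kcal/mol above the separated molecules, in electronic energy with zero-point energy at ωB97M-V/def2-TZVP//B3LYP-D3(BJ)/def2-SVP in the gas phase. Enthalpy gives a barrier of 22.8 kcal/mol above the separated molecules, in enthalpy at ωB97M-V/def2-TZVP//B3LYP-D3(BJ)/def2-SVP in the gas phase.

The number that a rate constant depends on is the full cost of reaching the transition state from the reactants at a given temperature, motion of the atoms included. For this step the calculation gives a barrier of 37.3 kcal/mol above the separated molecules, in free energy (harmonic, 1 atm) at ωB97M-V/def2-TZVP//B3LYP-D3(BJ)/def2-SVP in the gas phase. Handling the low modes after Grimme leads to a barrier of 37.7 kcal/mol above the separated molecules, in free energy (low modes after Grimme, 1 atm) at ωB97M-V/def2-TZVP//B3LYP-D3(BJ)/def2-SVP in the gas phase. A change of standard state brings a barrier of 35.4 kcal/mol above the separated molecules, in free energy (harmonic, 1 M) at ωB97M-V/def2-TZVP//B3LYP-D3(BJ)/def2-SVP in the gas phase. With the Grimme treatment that standard state brings a barrier of 35.8 kcal/mol above the separated molecules, in free energy (low modes after Grimme, 1 M) at ωB97M-V/def2-TZVP//B3LYP-D3(BJ)/def2-SVP in the gas phase.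

Last comes where the step leads. The step shows a -56.2 kcal/mol reaction energy between the minima at the two ends of the path, in electronic energy at ωB97M-V/def2-TZVP//B3LYP-D3(BJ)/def2-SVP in the gas phase. The calculation also reports a -56.6 kcal/mol reaction energy between the minima at the two ends of the path, in electronic energy at B3LYP-D3(BJ)/def2-SVP in the gas phase. The step further carries a -65.5 kcal/mol reaction energy between the separate, relaxed molecules of the two sides, in electronic energy at ωB97M-V/def2-TZVP//B3LYP-D3(BJ)/def2-SVP in the gas phase. The blind forecast of -46.0 kcal/mol for the reaction energy in electronic energy between the separate, relaxed molecules of the two sides at ωB97M-V/def2-TZVP//B3LYP-D3(BJ)/def2-SVP in the gas phase turned out 19.5 kcal/mol too high.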